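`COC(=O)C[C:2]#[C:7][CH2:3][O:4][C:9](C)=[CH2:8]>>COC(=O)C[C:2]([CH2:8][C:9](C)=[O:4])=[C:7]=[CH2:3]`

`C[C:9](=[CH2:8])[O:4][CH2:3][C:7]#[C:2]c1cccc(C#N)c1>>C[C:9]([CH2:8][C:2](c1cccc(C#N)c1)=[C:7]=[CH2:3])=[O:4]`

Read from left to right, both reactions drawn here are of one class: each is a propargyl Claisen-type [3,3]-sigmatropic rearrangement to an allene.

Both reactions share one reacting framework. In each reactant, the ether oxygen O4 links two carbons: C9, which carries a methyl group and a double bond to the terminal methylene carbon C8, and the methylene carbon C3, which is attached to the alkyne carbon C7. The triple bond joins C7 to C2. In both reactions the new bond C8-C2 forms and O4-C3 breaks, and the reacting atoms form a ring of six atoms at the transition state. Around that ring, C9-O4 rises to a double bond, C8-C9 drops to a single bond, C3-C7 rises to a double bond, and C7-C2, triple in the reactant, is double in the product.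

The one group that is changed stands on C2, an atom that gains a bond. In the (methoxycarbonyl)methyl member, C2 bears a methylene carbon that carries a methyl ester. In the 3-cyanophenyl member, C2 bears a benzene ring directly, with a cyano group at the meta position to that attachment.

Each product is an allene in which C2, C7 and C3 stand in a row, joined by double bonds, with C3 as a terminal methylene carbon. C2 carries the changed group and C8, and C8 links to C9, now a ketone carbon bearing its methyl group and O4.

The numbers compared are electronic energies in the gas phase; two barriers that lie 1.0 kcal/mol or less apart count as too close to call; a barrier means, for both members, the height above the reactant at its lowest located minimum; both levels use one set of geometries, optimised at B3LYP-D3(BJ)/def2-SVP.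

For the (methoxycarbonyl)methyl member the barrier at B3LYP-D3(BJ)/def2-SVP is 25.3 kcal/mol, for the 3-cyanophenyl member it is 28.3 kcal/mol, a gap of 3.0 kcal/mol with the (methoxycarbonyl)methyl member as the lower.

At B3LYP-D3(BJ)/def2-TZVP the calculation gives 25.5 kcal/mol for the (methoxycarbonyl)methyl member and 27.6 kcal/mol for the 3-cyanophenyl member: the two lie 2.1 kcal/mol apart, and the (methoxycarbonyl)methyl member has the lower barrier.

Set against B3LYP-D3(BJ)/def2-SVP, B3LYP-D3(BJ)/def2-TZVP moves the (methoxycarbonyl)methyl member's barrier by +0.2 kcal/mol and the 3-cyanophenyl member's by -0.7 kcal/mol; the gap, the 3-cyanophenyl member's barrier less the (methoxycarbonyl)methyl member's, goes from +3.0 kcal/mol to +2.1 kcal/mol: a move of 0.9 kcal/mol.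

Over 100 counted pairs, made of 73 reactions of this class, the same change of level moves a barrier by 1.2 kcal/mol in the median and a pair's gap by 0.3 kcal/mol, sizes without sign; eight of ten gaps move by 0.5 kcal/mol or less; the order that is called at B3LYP-D3(BJ)/def2-SVP, in 77 pairs, stands at B3LYP-D3(BJ)/def2-TZVP in 75, is turned round in none and is too close to call in 2; this pair is one of those counted.

For a further pair of this class, the gap at B3LYP-D3(BJ)/def2-TZVP is estimated as the gap at B3LYP-D3(BJ)/def2-SVP, plus or minus 0.5 kcal/mol in eight cases of ten; a barrier by itself moves by 1.2 kcal/mol in the median, at least twice as far as a gap (0.3 kcal/mol); how true either level is lies outside these numbers.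

Worked on this pair: a move of 0.9 kcal/mol, beyond the allowance of 0.5 kcal/mol; and the order stands: the lower barrier is the (methoxycarbonyl)methyl member's at B3LYP-D3(BJ)/def2-SVP and at B3LYP-D3(BJ)/def2-TZVP.

How often such an estimate holds was counted on some computed cases of the class; for further cases it may hold less often.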